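Which bonds are made and broken in `c1cc([C:8]([CH:3]=[C:4]=[O:2])=[O:1])co1.[CH:7]#[CH:6]>>c1cc(-[c:8]2[cH:3][c:4](=[O:2])[cH:6][cH:7][o:1]2)co1`, and where does the computed barrier of this step stand in its class?

As drawn, from left to right, this step is a [4+2] cycloaddition of an alpha-oxoketene with an alkyne to a 4H-pyran-4-one.

The bonds to be made are O1-C7 and C4-C6, and no pair of bonded atoms comes apart. O1 is the carbonyl oxygen of the ketone group at C8, and C4 is the middle carbon of the ketene unit, double-bonded to both C3 and O2. C3 bears one hydrogen and links the ketene unit to C8. Beside O1 and C3, C8 bears a furan ring, attached through a ring carbon that stands one atom removed from the ring oxygen. C7 and C6 are the two carbons of acetylene, each bearing one hydrogen and joined by a triple bond. The new bonds close a six-membered ring of O1, C8, C3, C4, C6 and C7. In the product as drawn, O1-C8 drops to a single bond, C8-C3 rises to a double bond, C3-C4 drops to a single bond, and C7-C6 is a double bond.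

The level is B3LYP-D3(BJ)/def2-SVP throughout, and the kind of energy is electronic; each barrier stands above the separated molecules; no structure was relaxed in a solvent model: each such model acts on the gas-phase geometries as they are. This step's barrier is 14.4 kcal/mol in the gas phase and 17.9 kcal/mol in a conductor-like polarizable continuum model of acetonitrile: a change of +3.5 kcal/mol. In the class as counted, 277 steps, a median shift of +2.6 kcal/mol is found, and a span of +1.4 kcal/mol to +3.3 kcal/mol for eight of ten; this step is one of the counted; it lies above that span. As for a further step of this class, the barrier in the gas phase plus 2.6 kcal/mol serves as the estimate of the one in the conductor-like model of acetonitrile, in most cases within 1.2 kcal/mol (so far does the span reach from its median); that margin is on the change of medium alone. Worked through for this step, 14.4 kcal/mol plus 2.6 kcal/mol equals 17.0 kcal/mol, and the calculation in the conductor-like model of acetonitrile has 17.9 kcal/mol, and that leaves 0.9 kcal/mol, inside the margin; without the 2.6 kcal/mol of the rule the gap is 3.5 kcal/mol; a step past the span's end nearer the median may still be inside the margin, which goes by the longer side.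

How often such an estimate holds was counted on some computed cases of the class; for further cases it may hold less often.

This step's gas-phase barrier is better taken from ωB97M-V/def2-TZVP, which on the same geometries gives 22.6 kcal/mol.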